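`C[N-:4][N+:9]#[C:3]C(F)(F)F.COCC[C:7]#[CH:5]`

Five atoms make the ring in which the bonds change: C3, N9 and N4 from one molecule, C5 and C7 from the other. I write the two molecules down. One is `C[N-:4][N+:9]#[C:3]C(F)(F)F`. N4 carries a methyl group, N9 stands between N4 and C3, and C3 carries the trifluoromethyl group. The other is `COCC[C:7]#[CH:5]`. C5 is the end of the triple bond and bears hydrogen. C7 carries the methoxyethyl chain.

Each molecule brings two ends to the ring: C3 and N4 on one side, C5 and C7 on the other. That allows two pairings. I take them in turn.

One pairing is `C[N-:4][N+:9]#[C:3]C(F)(F)F.COCC[C:7]#[CH:5]>>COCC[c:7]1[c:3](C(F)(F)F)[n:9][n:4](C)[cH:5]1`. C3-C7 forms and N4-C5 forms. Here C7, the carbon with the chain, ends up on carbon. I call this the substituted carbon at carbon path.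

The other pairing is `C[N-:4][N+:9]#[C:3]C(F)(F)F.COCC[C:7]#[CH:5]>>COCC[c:7]1[n:4](C)[n:9][c:3](C(F)(F)F)[cH:5]1`. C3-C5 forms and N4-C7 forms. Here C7 ends up on nitrogen. I call this the substituted carbon at nitrogen path.

Each product is a five-membered ring with two neighbouring nitrogens. In one product C7 and C3 are neighbours. In the other C5 stands between them.

What is open? How far have the new bonds closed at each transition state? How high is each barrier? Is there a gap worth naming? What sets the two transition states apart?

I start with the substituted carbon at carbon path. Its saddle point shows lengths of 2.33 Å for C3-C7 and 2.46 Å for N4-C5 at the transition state of the substituted carbon at carbon path. Now the substituted carbon at nitrogen path. The optimised structure there has lengths of 2.27 Å for C3-C5 and 2.59 Å for N4-C7 at the transition state of the substituted carbon at nitrogen path.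

I want to grade these structures and compare their atoms, and I fix my terms for that: by bond order is meant the Wiberg bond order in the IAO basis, by charge the IAO charge, at B3LYP-D3(BJ)/def2-SVP. Where do the two saddle points stand along their paths? The transition state is early in both paths.

Now the heights. Both paths start from the same two molecules. Unless the sentence names something else, read every energy as electronic energy at ωB97M-V/def2-TZVP on geometries from B3LYP-D3(BJ)/def2-SVP in the gas phase and every barrier as measured from the separated molecules. For the two barriers, the barrier in electronic energy above the separated molecules at ωB97M-V/def2-TZVP//B3LYP-D3(BJ)/def2-SVP in the gas phase on the substituted carbon at nitrogen path, 10.2 kcal/mol, and that on the substituted carbon at carbon path, 9.8 kcal/mol, are about the same. On the gap between them, the barrier in electronic energy above the separated molecules at ωB97M-V/def2-TZVP//B3LYP-D3(BJ)/def2-SVP in the gas phase of the substituted carbon at carbon path and that of the substituted carbon at nitrogen path lie 0.4 kcal/mol apart, which counts as about the same. I commit to the verdict: the substituted carbon at carbon path and the substituted carbon at nitrogen path lie too close to name a winner.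

The products come next. The reaction energy in electronic energy between the separate, relaxed molecules of the two sides at ωB97M-V/def2-TZVP//B3LYP-D3(BJ)/def2-SVP in the gas phase on the substituted carbon at nitrogen path, -119.6 kcal/mol, is lower than that on the substituted carbon at carbon path, -118.1 kcal/mol.

What sets the two transition states apart? I look at C3. The charge on C3 at the transition state of the substituted carbon at nitrogen path, -0.07 e, and that at the transition state of the substituted carbon at carbon path, -0.08 e, are about the same. Then N4 and C5, the pair joined on the substituted carbon at carbon path. That path shows a charge of -0.17 e on N4 at the transition state of the substituted carbon at carbon path and a charge of -0.23 e on C5. The substituted carbon at nitrogen path shows a charge of -0.19 e on N4 at the transition state of the substituted carbon at nitrogen path and a charge of -0.25 e on C5. And C7, the carbon with the chain? The substituted carbon at carbon path has a charge of -0.04 e on C7 at the transition state of the substituted carbon at carbon path, and the rival path has a charge of -0.01 e on C7 at the transition state of the substituted carbon at nitrogen path.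

Which of the two new bonds on the substituted carbon at carbon path has come further? At the transition state of the substituted carbon at carbon path, C3-C7 and N4-C5 are about equally far along.

I make one last comparison. The barrier in electronic energy above the separated molecules at B3LYP-D3(BJ)/def2-SVP in the gas phase on the substituted carbon at nitrogen path, 5.0 kcal/mol, and that on the substituted carbon at carbon path, 4.8 kcal/mol, are about the same.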